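In `N#CC[N:5]=[N+:4]=[N-:9].N#C[C:7]#[CH:8]>>N#CC[n:5]1[n:4][n:9][cH:8][c:7]1C#N`, the bonds to be made are N5-C7 and N9-C8, and the bonds that give up order are N4-N9 and C7-C8; nothing is drawn as breaking. As drawn, from left to right, this step is a 1,3-dipolar cycloaddition of an azide to an alkyne.

The azide `N#CC[N:5]=[N+:4]=[N-:9]` is a chain of three nitrogen atoms attached to a methylene carbon. N5 is the chain atom bonded to that carbon. N4 stands in the middle of the chain and carries the formal positive charge. N9 is the terminal atom and carries the formal negative charge. The methylene carbon also bears a cyano group, which makes the substituent on N5 a cyanomethyl group.

The alkyne `[CH:8]#[C:7]C#N` has its triple bond between C7 and C8. C7 bears a cyano group directly, and C8 bears a hydrogen atom, which places the triple bond at the end of the molecule.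

The new bonds join the two ends of the azide chain to the two alkyne carbons. N5, the substituted end, is paired with C7, the carbon with the cyano group. N9, the unsubstituted end, is paired with C8, the carbon with the hydrogen atom. N4 takes on no new partner and remains bonded to N5 and N9, and C7 remains bonded to C8. The cyano groups of the two reactants stand outside the list of changing bonds, and each is drawn the same on both sides of the arrow.

The product `N#CC[n:5]1[n:4][n:9][cH:8][c:7]1C#N` is a neutral triazole, and what is new in it is a five-membered ring of three nitrogen atoms and two carbon atoms, closed by N5-C7 and N9-C8. In that ring, the cyanomethyl group on N5 and the cyano group on C7 stand on neighbouring atoms.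

In this class two molecules meet at the saddle point; level, geometries and harmonic frequencies: B3LYP-D3(BJ)/def2-SVP; ideal gases, 298.15 K, 1 atm each; barriers count from the separated molecules.

From electronic to Gibbs free energy a barrier adds three changes: zero-point energy, thermal enthalpy, and entropy times minus the temperature.

This reaction's barrier: 11.8 kcal/mol in electronic energy, 23.2 kcal/mol in free energy; the correction is +11.4 kcal/mol.

Two molecules become one unit at the saddle point, so free motion turns into vibration: the entropy term alone comes to +11.4 kcal/mol.

Over 132 counted reactions of the class: a median of +12.4 kcal/mol, +11.5 kcal/mol to +14.1 kcal/mol for four in five; here it lies under that range.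

Adding 12.4 kcal/mol to the electronic barrier of each of these reactions gave the one in free energy to within 1.7 kcal/mol in at least four cases in five: the margin to keep.

Here: 24.2 kcal/mol by the sum, 23.2 kcal/mol by the calculation: 1.0 kcal/mol apart, inside the margin; the margin is the longer of that range's two sides from the median, so a reaction beyond the end nearer the median can still lie inside it.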